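`CC(C)[C@H:4](CC#N)[C:7](=O)[CH:6]=[N+:1]=[N-:8]`

Bonds to make and break, by label: C4-C6 is made, C4-C7 and C6-N1 are broken, in `CC(C)[C@H:4](CC#N)[C:7](=O)[CH:6]=[N+:1]=[N-:8]>>CC(C)[C@H:4](CC#N)[CH:6]=[C:7]=O.[N:1]#[N:8]`. The step drawn here, read from left to right, is a Wolff rearrangement.

The reactant `CC(C)[C@H:4](CC#N)[C:7](=O)[CH:6]=[N+:1]=[N-:8]` is a diazo ketone. C7 is the carbonyl carbon: it carries the oxygen and has two carbon neighbours, C4 and C6. C6 is the diazo carbon, with one hydrogen, a single bond to C7 and a double bond to N1. N1 bears the formal plus charge and is double-bonded to the terminal N8, which bears the formal minus charge. The molecule is neutral overall, and those two nitrogens hold all of its formal charge.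

C4 is a stereocentre next to the carbonyl. Its four substituents are a hydrogen, an isopropyl group, a cyanomethyl group and C7. The isopropyl and cyanomethyl groups stay on C4 as drawn, and the cyano group stays unchanged at the end of its methylene arm.

So two bonds break and one forms, and C4 changes its carbon partner from C7 to C6. Loss of C6-N1 releases N1 and N8 as dinitrogen, `[N:1]#[N:8]`, in which N1-N8 rises to a triple bond. The organic product `CC(C)[C@H:4](CC#N)[CH:6]=[C:7]=O` is a ketene: C7-C6 rises to a double bond, C6 now bears its hydrogen and C4, and C7 bears just its two double bonds, one to C6 and one to oxygen. The labelled structures write C4 with the same chirality mark, with C6 standing in the place that C7 held.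

The geometries come from B3LYP-D3(BJ)/def2-SVP; the barriers, electronic energies in the gas phase, count from the reactant at its lowest located minimum. -5.2 kcal/mol: by so much this step's barrier moves from B3LYP-D3(BJ)/def2-SVP, 43.7 kcal/mol, to B3LYP-D3(BJ)/def2-TZVP, 38.5 kcal/mol. Over 101 steps of the class, computed alike, that change has a median of -5.7 kcal/mol; its middle eight tenths run from -6.2 kcal/mol to -4.9 kcal/mol: this step lies inside that span. Add the class's median to a barrier at B3LYP-D3(BJ)/def2-SVP: in eight of ten or more of these steps the sum lay within 0.8 kcal/mol of the barrier at B3LYP-D3(BJ)/def2-TZVP; on a next step of the class allow for as much. For this step the sum is 38.0 kcal/mol and the barrier at B3LYP-D3(BJ)/def2-TZVP 38.5 kcal/mol: 0.5 kcal/mol apart, within the allowance; with nothing added the two barriers lie 5.2 kcal/mol apart; this step is itself among the 101 steps counted.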